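Start with the drawing, as you always should: `COC(=O)C[N+:5](=[CH2:8])[O-:7].Fc1c(F)c(F)c([C:1]#[CH:2])c(F)c1F>>COC(=O)C[N:5]1[CH2:8][C:1](c2c(F)c(F)c(F)c(F)c2F)=[CH:2][O:7]1`. What sits on the reacting atoms? C8 is a bare methylene end on the nitrogen N5, and O7 is the oxygen on that same nitrogen. C2 is the alkyne end with its hydrogen, and C1 carries an aryl ring. Two bonds form, C8-C1 and O7-C2, and a ring of five atoms closes.

What is changed between the two reactions? Only that aryl ring. One member uses the alkyne `[CH:2]#[C:1]c1c(F)c(F)c(F)c(F)c1F`, the other the alkyne `[CH:2]#[C:1]c1ccc(Cl)cc1`, and the nitrone `C=[N+]([O-])CC(=O)OC` stays as it is in both. The varied group therefore stands directly on C1, an atom that gains a bond.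

What would you guess from these structures alone? The forecaster reasoned that the filled orbital of the nitrone would reach into the empty orbital of the alkyne. The forecaster reasoned that a more electron-poor alkyne would then give a lower barrier. The forecaster expected the 4-chlorophenyl ring to pull only mildly. The forecaster expected the five fluorines to pull strongly and to lower the empty orbital of the alkyne. The forecaster expected a lower barrier for the pentafluorophenyl member and estimated the gap.

Now to the energies: unless something else is named, barriers are counted from the separated molecules and given in electronic energy, in the gas phase, at ωB97M-V/def2-TZVP//B3LYP-D3(BJ)/def2-SVP. The blind forecast that the pentafluorophenyl member would have the lower barrier holds: the barrier in electronic energy above the separated molecules at ωB97M-V/def2-TZVP//B3LYP-D3(BJ)/def2-SVP in the gas phase for the pentafluorophenyl member, 8.2 kcal/mol, is lower than that for the 4-chlorophenyl member, 10.9 kcal/mol. On the size, the blind forecast of 3.0 kcal/mol for the gap by which the pentafluorophenyl member would lie below the other, both barriers taken in electronic energy above the separated molecules at ωB97M-V/def2-TZVP//B3LYP-D3(BJ)/def2-SVP in the gas phase, came out 0.3 kcal/mol too large, which counts as a hit. Side by side, the barrier in electronic energy above the separated molecules at ωB97M-V/def2-TZVP//B3LYP-D3(BJ)/def2-SVP in the gas phase of the 4-chlorophenyl member lies 2.7 kcal/mol above that of the pentafluorophenyl member.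

Now look at each transition state. The bond orders are of Wiberg's kind, in the IAO basis and the charges are IAO charges, at B3LYP-D3(BJ)/def2-SVP. The bond to ask about next is C8-C1, which forms at the very atom that bears the ring. In the optimised structures, C8-C1 at the transition state of the pentafluorophenyl member, 2.32 Å, is longer than that bond at the transition state of the 4-chlorophenyl member, 2.27 Å. And O7-C2, with the other reacting atoms? The two members are about the same in the O7-C2 distance, the charge on C8, the charge on O7 and the charge on C1, all at the transition state. The alkyne end C2 carries a contrast of its own: the charge on C2 at the transition state of the 4-chlorophenyl member, -0.14 e, is more negative than that at the transition state of the pentafluorophenyl member, -0.11 e.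

How evenly do the two new bonds come along? O7-C2 and C8-C1 are about equally far along at the transition state of the pentafluorophenyl member, and at the transition state of the 4-chlorophenyl member, O7-C2 and C8-C1 are about equally far along. Where on the path does the saddle point sit? The transition state is early in both members.

Where does the step end? The reaction energy in electronic energy between the separate, relaxed molecules of the two sides at ωB97M-V/def2-TZVP//B3LYP-D3(BJ)/def2-SVP in the gas phase for the 4-chlorophenyl member, -53.4 kcal/mol, is higher than that for the pentafluorophenyl member, -56.4 kcal/mol.

And the method that built the geometries? The barrier in electronic energy above the separated molecules at B3LYP-D3(BJ)/def2-SVP in the gas phase for the pentafluorophenyl member, 1.8 kcal/mol, is lower than that for the 4-chlorophenyl member, 5.0 kcal/mol.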